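`N#C[C:4]1=[C:7](c2ccccc2F)[C@H:9]2O[C@@H:1]1[CH:5]=[CH:3]2>>N#C[c:4]1[c:7](-c2ccccc2F)[cH:9]o[cH:1]1.[CH:3]#[CH:5]`

`N#C[C:4]1=[C:7](C(F)(F)F)[C@@H:9]2O[C@H:1]1[CH:5]=[CH:3]2>>N#C[c:4]1[c:7](C(F)(F)F)[cH:9]o[cH:1]1.[CH:3]#[CH:5]`

The two reactions shown share their class: either one, taken from left to right as drawn, is a retro-Diels-Alder loss of an alkyne from a 7-oxanorbornadiene to a furan.

The 2-fluorophenyl member and the trifluoromethyl member share one bicyclic skeleton on the left-hand side. In each reactant, the bridgehead carbons C1 and C9 are linked by a bridging oxygen and by two carbon bridges. One bridge consists of C4 and C7, joined by a double bond, with a cyano group on C4; the other consists of C5 and C3, also joined by a double bond. C1 is bonded to C4 and C5, and C9 to C7 and C3. The right-hand side of each member holds two separate molecules: a furan, whose ring consists of the oxygen, C1, C4, C7 and C9, and the alkyne, whose two carbons are C3 and C5.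

The same bonds change in both members. C9-C3 and C1-C5 break. The right-hand side has no bond between atoms that are unbonded on the left-hand side. Within the furan ring, C9-C7 rises to a double bond, as does C4-C1, and C7-C4 drops to a single bond. C5-C3, a double bond on the left-hand side, is a triple bond on the right-hand side.

The one changed group is the substituent on C7: a phenyl ring with fluorine on the carbon adjacent to the point of attachment in the 2-fluorophenyl member, and a trifluoromethyl group, attached through its carbon, in the trifluoromethyl member. On both sides of each reaction the group stands on C7, an atom of both C9-C7 and C7-C4. C7 is next to C9, one end of C9-C3, and lies two bonds from C1, one end of C1-C5, by way of C4.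

The same structures, those optimised at B3LYP-D3(BJ)/def2-SVP, are used at both levels; only the level changes; the reaction energies stay electronic and in the gas phase; which member has the lower, that is the more negative, reaction energy is said only for differences above 1.0 kcal/mol; a reaction energy is, for both members, the difference between the separate, relaxed molecules of the two sides, left-hand side subtracted from right-hand side. At B3LYP-D3(BJ)/def2-SVP the 2-fluorophenyl member shows a reaction energy of 19.4 kcal/mol, the trifluoromethyl member one of 16.1 kcal/mol: the trifluoromethyl member is lower in reaction energy by 3.3 kcal/mol. Taken at ωB97M-V/def2-TZVP, the reaction energy is 19.6 kcal/mol in the 2-fluorophenyl member's case and 16.6 kcal/mol in the trifluoromethyl member's: a difference of 3.0 kcal/mol, and the trifluoromethyl member lies lower. The difference, the trifluoromethyl member's reaction energy less the 2-fluorophenyl member's, is what a formal exchange would cost or give: the trifluoromethyl member's reaction forwards together with the 2-fluorophenyl member's backwards. As the level changes, the 2-fluorophenyl member's reaction energy shifts by +0.2 kcal/mol, the trifluoromethyl member's by +0.5 kcal/mol; the difference reads -3.3 kcal/mol at B3LYP-D3(BJ)/def2-SVP and -3.0 kcal/mol at ωB97M-V/def2-TZVP and so changes by 0.3 kcal/mol. From 157 reactions of this class 202 pairs were formed and counted: a reaction energy shifts by 1.8 kcal/mol in the median, a difference by 0.4 kcal/mol (sizes only); eight in ten differences change by 1.2 kcal/mol at most; of 108 pairs with a lower member at B3LYP-D3(BJ)/def2-SVP, that member is still the lower at ωB97M-V/def2-TZVP in 98, the other one in none, and the call is too close in 10; this pair is part of that count. If the pair is a new one of this class, no correction is applied: the difference at B3LYP-D3(BJ)/def2-SVP is taken over at ωB97M-V/def2-TZVP, and eight times out of ten that misses by 1.2 kcal/mol or less; of the 108 ranked pairs the ranking survives in 98; one reaction energy alone shifts by 1.8 kcal/mol in the median, at least double the 0.4 kcal/mol of a difference; the accuracy of either level is not what these counts test. This pair: a change of 0.3 kcal/mol in the difference, within the 1.2 kcal/mol that covers eight pairs in ten; at B3LYP-D3(BJ)/def2-SVP as at ωB97M-V/def2-TZVP, the lower reaction energy belongs to the trifluoromethyl member.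

How often such an estimate holds was counted on some computed cases of the class; for further cases it may hold less often.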